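How do I read this step from its structures, and what can I carry from it to a further step of the same class?

Read the groups straight off the reaction as drawn, `CO[C:8]#[CH:7].CCO[BH:3]OCC>>CCO[B:3](OCC)/[CH:7]=[CH:8]/OC`: a methoxy group sits on C8, one hydrogen on C7, and two ethoxy groups on B3 beside H3.

The step drawn here, read from left to right, is a hydroboration of an alkyne by a free monomeric borane, boron and hydrogen adding to one side over four centres.

On the left stand two molecules: methoxyacetylene, `[CH:7]#[C:8]OC`, whose C7 and C8 are joined by a triple bond, and diethoxyborane, `CCO[BH:3]OCC`, whose boron atom is B3. On the right stands one molecule, `CCO[B:3](/[CH:7]=[CH:8]/OC)OCC`, an alkene that bears the boron at one carbon and the methoxy group at the other. Two bonds are new on the product side. C7-B3 forms, joining the boron to the end carbon of the alkyne. C8-H3 forms, placing the hydrogen that came from boron on the carbon with the methoxy group. One bond is gone: B3-H3 breaks. C7-C8 is drawn triple on the left and double on the right. Across that double bond, B3 and the methoxy oxygen are drawn trans, which puts H3 on the same side as B3.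

Each reaction energy is the difference between the separate, relaxed molecules of the two sides: what the product side has, less what the reactant side has; everything here is at B3LYP-D3(BJ)/def2-SVP in the gas phase, the geometries and harmonic frequencies too; throughout this class two molecules become one; free energies are for ideal gases at 298.15 K, each species at 1 atm. The correction of this step is +17.1 kcal/mol: its reaction energy is -65.5 kcal/mol in electronic energy and -48.4 kcal/mol in free energy. Two molecules end as one, so free motion has turned into vibration: the entropy term alone comes to +13.3 kcal/mol; beside the entropy term stands +3.8 kcal/mol of zero-point energy and thermal enthalpy. Over 22,021 computed steps of every class in which two molecules become one (up to 28 non-hydrogen atoms), the middle one of the corrections is +18.1 kcal/mol; four in five stay between +16.1 kcal/mol and +19.7 kcal/mol; so a step of no known class is estimated by its electronic reaction energy plus 18.1 kcal/mol, with 2.0 kcal/mol as the margin. That count is mostly of cycloadditions, though, and a whole class of any kind can lie outside its margin, often at about 15 kcal/mol. +15.4 kcal/mol is the median correction of 104 counted steps of this one class; four in five of them lie from +13.8 kcal/mol to +16.6 kcal/mol; this step's own correction lies over that range. The finer rule puts the reaction energy in free energy of a further step of the class at its electronic reaction energy plus 15.4 kcal/mol, margin 1.6 kcal/mol, that range's farthest reach from its median; what the margin covers is the correction's spread, not the error of a reaction energy. Here the rule by the count of molecules yields -47.4 kcal/mol and the calculation -48.4 kcal/mol: a gap of 1.0 kcal/mol, inside that rule's margin of 2.0 kcal/mol. The class's rule yields -65.5 kcal/mol plus 15.4 kcal/mol, that is -50.1 kcal/mol, and leaves 1.7 kcal/mol to the computed -48.4 kcal/mol: outside the class's margin of 1.6 kcal/mol; here the coarser rule comes nearer.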